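Which bonds change when this ring gives up carbon dioxide, and between which atoms?

Take the groups at the reacting atoms on the left side, `COC(=O)CC[CH2:3][c:8]1[n:2][o:1][c:9](=O)[o:6]1`. C8 bears the methylene carbon C3, the end of a chain of three methylene groups capped by a methyl ester. The molecule holds one five-membered ring. C8 is a ring member bonded to N2 and O6, and N2 is bonded to O1. C9, the other ring carbon, is bonded to O1 and O6 and bears a carbonyl oxygen outside the ring. The right side holds two molecules, `COC(=O)CC[CH2:3][N:2]=[C:8]=[O:6]` and `O=[C:9]=[O:1]`. The step drawn here, read from left to right, is a loss of carbon dioxide from a dioxazolone to an isocyanate (the Lossen type).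

C3 passes from C8 to N2: N2-C3 is the new bond, and C3-C8 is lost. N2-O1 and C9-O6 are lost as well, and the ring comes apart into the two molecules of the right side. O6 remains on C8, and C8-O6 rises to a double bond, which gives the isocyanate group its oxygen end. O1 remains on C9, and O1-C9 rises to a double bond. C9 and its two oxygens make up the carbon dioxide, and the methyl ester chain now ends at N2.

A reaction energy is the difference between the separate, relaxed molecules of the two sides; the comparison is of electronic energies in the gas phase; one set of geometries, optimised at B3LYP-D3(BJ)/def2-SVP, serves both levels.

The reaction energy of this step is -37.1 kcal/mol at B3LYP-D3(BJ)/def2-SVP, -33.6 kcal/mol at ωB97M-V/def2-TZVP: a shift of +3.5 kcal/mol.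

Over 256 counted steps of this class, the median shift is +3.1 kcal/mol, with eight of ten between +2.8 kcal/mol and +3.5 kcal/mol; among those counted, this step lies at the upper end of that span.

For a further step of this class, the estimate of the reaction energy at ωB97M-V/def2-TZVP is the value at B3LYP-D3(BJ)/def2-SVP plus 3.1 kcal/mol, give or take 0.4 kcal/mol, that span's farthest reach from its median; that margin is on the change of level alone.

Worked on this step, -37.1 kcal/mol plus 3.1 kcal/mol makes -34.0 kcal/mol; at ωB97M-V/def2-TZVP the calculation gives -33.6 kcal/mol, a gap of 0.4 kcal/mol, inside the margin.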